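`[CH2:9]=[NH+:8][CH2-:3].Fc1c(F)c(F)c([C:7]#[CH:6])c(F)c1F>>Fc1c(F)c(F)c([C:7]2=[CH:6][CH2:9][NH:8][CH2:3]2)c(F)c1F`

`[CH2:9]=[NH+:8][CH2-:3].Brc1ccc([C:7]#[CH:6])cc1>>Brc1ccc([C:7]2=[CH:6][CH2:9][NH:8][CH2:3]2)cc1`

The two reactions shown share their class: either one, taken from left to right as drawn, is a 1,3-dipolar cycloaddition of an azomethine ylide to an alkyne.

Same in both the pentafluorophenyl member and the 4-bromophenyl member: the left-hand side has two separate molecules, the azomethine ylide `[CH2:9]=[NH+:8][CH2-:3]` and a terminal alkyne. In the ylide, C9 is a methylene carbon double-bonded to N8, N8 carries a hydrogen and the formal positive charge, and C3 is a methylene carbon with the formal negative charge. In the alkyne, C6 carries a hydrogen and is triple-bonded to C7, and C7 carries the aryl group. The right-hand side is one neutral molecule with a five-membered ring of C7, C6, C9, N8 and C3.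

Two bonds are new on the right-hand side, the same two in both members: C9-C6 forms and C3-C7 forms. No pair of atoms bonded on the left-hand side ends up unbonded. C9-N8 drops to a single bond, C6-C7 is a double bond where the left-hand side has a triple bond, and the formal charges on N8 and C3 are gone.

The one group that changes between the members is the aryl group on C7. It sits directly on C7, an atom whose bonds change: on an alkyne carbon on the left-hand side, on a ring carbon of the double bond on the right-hand side. The pentafluorophenyl group has fluorine on all five free ring positions. The 4-bromophenyl group has bromine on the ring carbon opposite the one bonded to C7, and hydrogen on the other four.

Right-hand side less left-hand side, taken between the separate, relaxed molecules of the two sides: that is either member's reaction energy; the same structures, optimised at B3LYP-D3(BJ)/def2-SVP, are used for both kinds of energy, and the harmonic frequencies come from that level; reaction energies are ranked with their signs, the more negative being the lower, and not ranked at 1.0 kcal/mol or less apart; the four reaction energies are computed at B3LYP-D3(BJ)/def2-SVP for the gas phase; free energy is meant at 298.15 K, with each molecule as an ideal gas at 1 atm; two molecules end as one in both reactions: translation and rotation are given up for vibration, a loss of entropy that the free energy counts and the electronic energy does not.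

Taken in electronic energy, the reaction energy is -85.2 kcal/mol in the pentafluorophenyl member's case and -83.4 kcal/mol in the 4-bromophenyl member's; the pentafluorophenyl member's reaction energy is the lower of the two, by 1.8 kcal/mol.

In free energy the pentafluorophenyl member shows a reaction energy of -67.3 kcal/mol, the 4-bromophenyl member one of -65.7 kcal/mol; the pentafluorophenyl member's reaction energy is the lower of the two, by 1.6 kcal/mol.

On paper, the 4-bromophenyl member's reaction forwards and the pentafluorophenyl member's backwards add up to an exchange, whose energy is the 4-bromophenyl member's reaction energy less the pentafluorophenyl member's.

From electronic energy to free energy, +17.9 kcal/mol is the shift of the pentafluorophenyl member's reaction energy and +17.7 kcal/mol that of the 4-bromophenyl member's; the difference was +1.8 kcal/mol and becomes +1.6 kcal/mol: a change of 0.2 kcal/mol.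

For 545 pairs from 374 reactions of the class, this change of the kind of energy shifts a reaction energy by 17.7 kcal/mol and the difference within a pair by 0.7 kcal/mol, median sizes; in eight pairs out of ten the difference changes by at most 1.6 kcal/mol; ranking is possible in electronic energy for 468 pairs: in free energy the ranking comes out the same in 429, opposite in none, too close to call in 39; this pair is part of that count.

Given a further pair from this class, the difference in electronic energy serves as the estimate in free energy, to within 1.6 kcal/mol eight times out of ten; of the 468 ranked pairs the ranking survives in 429; single reaction energies are shifted at least twice as much, 17.7 kcal/mol against 0.7 kcal/mol in the median; whether the harmonic treatment is right in itself, these counts do not say.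

This pair: a change of 0.2 kcal/mol in the difference, within the 1.6 kcal/mol that covers eight pairs in ten; in electronic energy as in free energy, the lower reaction energy belongs to the pentafluorophenyl member.

How often such an estimate holds was counted on some computed cases of the class; for further cases it may hold less often.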